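Notes to self, reading the groups at the reacting atoms straight off the drawing: `C/[C-:5]=C(\N)[N+:6](C)(N)[CH3:8]>>C[C:5](=C(N)[N:6](C)N)[CH3:8]`. The class of this step gathers steps that start from one molecule, drawn from a public data set and recomputed at one level, in each of which, as here, a carbon-carbon bond forms and a carbon-nitrogen bond breaks. Of a structure only the changing bonds, and which of them have an atom in common, decide on membership; 10 non-hydrogen atoms is the largest member's size. The reactant is a single molecule built on a carbon-carbon double bond. One alkene carbon is C5, which bears a methyl group, a formal negative charge and no hydrogen. The other alkene carbon has no label and bears an amino group and N6. N6 carries a formal positive charge and has four substituents: that alkene carbon, the methyl group C8, a second methyl group and an amino group. That amino group gives the reactant a nitrogen-nitrogen single bond. C5 and N6 have no bond to each other; both are attached to the unlabelled alkene carbon, so they stand two bonds apart. C8 is a methyl carbon with three hydrogens, and N6 is its only non-hydrogen neighbour. In this step C8-N6 breaks and C8-C5 forms. The new bond in the product is C8-C5: C5 now bears two methyl groups and no formal charge, and N6 is a neutral nitrogen with a single methyl group and the amino group beside the alkene carbon. The two barriers are taken from the minimum at the reactant end of the path; one level serves throughout, B3LYP-D3(BJ)/def2-SVP in the gas phase, for geometries and harmonic frequencies too; in this class one molecule passes through the saddle point. Vibrations keep half a quantum each even at absolute zero: the zero-point energy; its change on the way to the saddle point goes into the barrier. A correction of -2.1 kcal/mol leads from this step's barrier of 40.7 kcal/mol in electronic energy to 38.6 kcal/mol with zero-point energy. The class is counted over 135 steps: their median correction is -1.7 kcal/mol, and four in five of them fall between -2.8 kcal/mol and -1.0 kcal/mol; the step told here lies inside that range. To estimate a further step of this class, take 1.7 kcal/mol off its electronic barrier and expect to be within 1.1 kcal/mol, as for at least four in five counted steps. Applied here the rule yields 39.0 kcal/mol, the calculation 38.6 kcal/mol; that leaves 0.4 kcal/mol, which is inside the margin.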